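Notes to self on this pair: `Br[C:5]#[N+:3][O-:8].N#CC/[N:7]=[CH:6]/c1ccccc1>>N#CC[N:7]1[C:5](Br)=[N:3][O:8][C@H:6]1c1ccccc1` and `Br[C:5]#[N+:3][O-:8].FC(F)(F)/[N:7]=[CH:6]/c1ccccc1>>FC(F)(F)[N:7]1[C:5](Br)=[N:3][O:8][C@H:6]1c1ccccc1`.

The two reactions shown share their class: either one, taken from left to right as drawn, is a 1,3-dipolar cycloaddition of a nitrile oxide to an imine.

Same in both: the left-hand side holds the bromo nitrile oxide, a chain of bromine, C5, N3 and O8, with C5-N3 drawn triple, a formal plus on N3 and a formal minus on O8. Its partner in each case is an imine, with N7-C6 drawn double and C6 carrying one hydrogen and the phenyl ring. The right-hand side is one molecule in each case, built around a ring of five atoms: N7, C5, N3, O8, C6 and back to N7.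

Two bonds form, C5-N7 and O8-C6, the same two in both members. C5-N3 is drawn double on the right-hand side, so one of its three bonds is gone, and N7-C6 drops to a single bond. The formal charges on N3 and O8 are gone as well.

The one change from member to member is the group on N7. In the cyanomethyl member, a methylene carbon is bonded to N7 and carries the cyano group, which stands one atom further off. In the trifluoromethyl member, the carbon bonded to N7 carries three fluorines. On the left-hand side, either group sits directly on N7, an atom whose bonds change. On the right-hand side, it sits on that same atom, now a ring atom between C5 and C6.

The level B3LYP-D3(BJ)/def2-SVP and the gas phase are common to the four reaction energies; a difference of 1.0 kcal/mol or less is too close to call; above that, the lower reaction energy is the more negative or less positive one; the structures of reactants and products were optimised once, at B3LYP-D3(BJ)/def2-SVP, and their harmonic frequencies come from that level too; one definition serves both members: right-hand side less left-hand side, taken between the separate, relaxed molecules of the two sides; in the free energies the temperature is 298.15 K and each molecule is an ideal gas at 1 atm; a product that is one molecule has less free motion than the two reactants had, and only the free energy counts that loss of entropy.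

In electronic energy the cyanomethyl member shows a reaction energy of -41.1 kcal/mol, the trifluoromethyl member one of -35.9 kcal/mol: a difference of 5.2 kcal/mol, and the cyanomethyl member lies lower.

The cyanomethyl member's reaction energy in free energy amounts to -25.2 kcal/mol, the trifluoromethyl member's to -19.6 kcal/mol: a difference of 5.6 kcal/mol, and the cyanomethyl member lies lower.

The difference, the trifluoromethyl member's reaction energy less the cyanomethyl member's, is itself a reaction energy: that of a formal exchange, the trifluoromethyl member's reaction run forwards and the cyanomethyl member's run backwards.

Between electronic energy and free energy the shifts in reaction energy are +15.9 kcal/mol for the cyanomethyl member, +16.3 kcal/mol for the trifluoromethyl member: the difference goes from +5.2 kcal/mol to +5.6 kcal/mol, a change of 0.4 kcal/mol.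

The count for this class covers 81 pairs built from 67 reactions: signs aside, the median is 17.3 kcal/mol for a reaction energy's shift and 0.8 kcal/mol for a difference's change, and 1.7 kcal/mol bounds the change in eight pairs out of ten; ranking is possible in electronic energy for 67 pairs: in free energy the ranking comes out the same in 58, opposite in none, too close to call in 9; the pairs counted for the class include this pair.

If a pair is a new one of this class, take the difference as it stands in electronic energy and use that value in free energy: eight pairs out of ten stay within 1.7 kcal/mol; the ranking is kept in 58 of 67 ranked pairs; for a single reaction energy the median shift is 17.3 kcal/mol: at least twice a difference's 0.8 kcal/mol; the 1.7 kcal/mol reflects how the differences scatter, not how accurate the harmonic treatment is.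

Carried over unchanged, this pair's difference would be off by 0.4 kcal/mol, within the 1.7 kcal/mol allowed; the cyanomethyl member stays the lower member, in electronic energy and in free energy.

How often such an estimate holds was counted on some computed cases of the class; for further cases it may hold less often.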